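`C[SiH:9](C)[C@H:5]1[CH:2]=[CH:7][CH:3]=[C:1]1C1CCC1`

A dimethylsilyl group, its silicon Si9 bearing two methyl groups and one hydrogen, sits on the ring carbon C5, and a cyclobutyl group sits on the neighbouring ring carbon C1: `C[SiH:9](C)[C@H:5]1[CH:2]=[CH:7][CH:3]=[C:1]1C1CCC1>>C[SiH:9](C)[C@@H:2]1[CH:5]=[C:1](C2CCC2)[CH:3]=[CH:7]1`. The step drawn here, read from left to right, is a [1,5]-sigmatropic shift of a silyl group around a cyclopentadiene ring.

How is the reactant built? It holds two rings: a five-membered carbon ring with two double bonds, and the four-membered ring of the cyclobutyl group. Around the carbon ring the atoms run C5, C2, C7, C3, C1 and back to C5. The double bonds are C2-C7 and C3-C1, and C7-C3 and C5-C1 are single bonds.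

What does each ring atom bear? C5 is the one ring carbon outside the double bonds, and it carries four different partners: silicon, hydrogen, C2 and C1. C2, C7 and C3 each bear one hydrogen. C1 bears the cyclobutyl group and no hydrogen.

Which bonds change? C5 has two ring neighbours, C1 and C2, and the new partner of silicon is C2, the neighbour that bears hydrogen. Si9-C5 breaks and Si9-C2 forms. In the ring, C2-C7 drops to a single bond and C3-C1 drops to a single bond. C5-C1 rises to a double bond and C7-C3 rises to a double bond.

What is new in the product, `C[SiH:9](C)[C@H:2]1[CH:7]=[CH:3][C:1](C2CCC2)=[CH:5]1`? Its ring carbon outside the double bonds is C2, which now bears silicon and hydrogen, and C1 now holds its cyclobutyl group on a double bond to C5, which keeps its hydrogen.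

Geometries from B3LYP-D3(BJ)/def2-SVP; on them electronic energies in the gas phase, barriers from the reactant at its lowest located minimum. This step's barrier reads 12.7 kcal/mol at M06-2X/def2-TZVP and 13.8 kcal/mol at ωB97M-V/def2-TZVP, a move by +1.1 kcal/mol. In its class, 212 steps computed alike, the same change comes to +1.0 kcal/mol in the median and to between +0.7 kcal/mol and +1.1 kcal/mol in eight of ten: this step lies at the upper edge of that span. In eight of ten or more of these steps the class's median, added to the barrier at M06-2X/def2-TZVP, gave the barrier at ωB97M-V/def2-TZVP to within 0.3 kcal/mol: on a next step of the class computed alike allow for that much. For this step too the sum came within the allowance: 13.7 kcal/mol, 0.1 kcal/mol from its barrier at ωB97M-V/def2-TZVP.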